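Student: Which bonds have to be made and broken in `C=CC[N+:5](=[CH2:9])[O-:1].COC[C:2]#[CH:6]>>C=CC[N:5]1[CH2:9][CH:6]=[C:2](COC)[O:1]1`?

Tutor: Two bonds have to be made. C9-C6 joins the methylene carbon of the left-hand molecule to the terminal carbon of the alkyne, and O1-C2 joins the oxygen to the internal carbon of the alkyne. No pair of atoms comes apart in the drawing; what changes besides is drawn bond order. C9-N5 drops to a single bond, and C6-C2 passes from a triple bond to a double bond. The step drawn here, read from left to right, is a 1,3-dipolar cycloaddition of a nitrone to an alkyne. Now the molecules one at a time. The nitrone carries a positive formal charge on N5 and a negative formal charge on O1, and N5 also bears an allyl group. C9 is a methylene end. The alkyne is a methyl ether: C6 carries one hydrogen, and C2 carries a methoxymethyl group. The right-hand side holds a single neutral molecule with a five-membered ring of N5, C9, C6, C2 and O1, in which N5 and O1 are bonded to each other. There N5 bears the allyl group with no formal charge, C6 carries its hydrogen, and C2 bears the methoxymethyl group. Only the level of the energy changes: the geometries are those of B3LYP-D3(BJ)/def2-SVP; electronic energies in the gas phase are used throughout; reaction energies are differences between the separate, relaxed molecules of the two sides. From B3LYP/def2-SVP to B3LYP-D3(BJ)/def2-SVP this step's reaction energy goes from -47.3 kcal/mol to -53.0 kcal/mol: the reaction energy shifts by -5.7 kcal/mol. Over 416 counted steps of this class, the same change of level shifts the reaction energy by -6.9 kcal/mol in the median, by -8.7 kcal/mol to -5.4 kcal/mol in eight of ten; among those counted, this step lies inside that span. For a further step of this class, the class's rule gives its reaction energy at B3LYP-D3(BJ)/def2-SVP as the one at B3LYP/def2-SVP less 6.9 kcal/mol, usually to within 1.8 kcal/mol (how far the span above reaches from its median); the margin is on the shift between the two levels alone, not on how accurate either level is. Worked on this step, -47.3 kcal/mol less 6.9 kcal/mol makes -54.2 kcal/mol; at B3LYP-D3(BJ)/def2-SVP the calculation gives -53.0 kcal/mol, 1.2 kcal/mol away, inside the margin.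

How often such an estimate holds was counted on some computed cases of the class; for further cases it may hold less often.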